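Look at the structures with me before any energy comes in. The reactant is `C[C@H:5]([O:6][CH:1]=[CH2:2])[CH:8]=[CH2:4]`. What sits on the reacting atoms? C5 carries a methyl group, the oxygen O6 and the vinyl group made of C8 and C4. O6 in turn carries a second vinyl group, C1 and C2. You can count six atoms along the chain from C2 through C1, O6, C5 and C8 to C4, with a methylene end on each side.

Now look at the product, `C/[CH:5]=[CH:8]/[CH2:4][CH2:2][CH:1]=[O:6]`. Which bonds have to change? C2-C4 forms, and O6-C5 breaks. C1-O6 rises to a double bond, which gives the aldehyde group, and C5-C8 rises to a double bond that now bears the methyl group. C2-C1 drops to a single bond, and C8-C4 drops to a single bond. At the saddle point the six reacting atoms form a ring, and its shape is a boat.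

How high is the climb to that saddle point, and how does the number move when you change the level? Here you need a convention: what follows is electronic energy at B3LYP-D3(BJ)/def2-SVP in the gas phase wherever nothing else is named, with each barrier counted from the reactant at its lowest located minimum. The saddle point and the minima on both sides were optimised there, and every other level is a single point on those geometries.

Take the shifts one level after another. As for the opening comparison, set against B3LYP-D3(BJ)/def2-SVP, M06-2X/def2-TZVP//B3LYP-D3(BJ)/def2-SVP raises the barrier, counted from the reactant at its lowest located minimum, by 8.1 kcal/mol, both in electronic energy in the gas phase. Next in line, set against B3LYP-D3(BJ)/def2-SVP, PBE0-D3(BJ)/def2-TZVP//B3LYP-D3(BJ)/def2-SVP raises the barrier, counted from the reactant at its lowest located minimum, by 1.9 kcal/mol, both in electronic energy in the gas phase. Then you go on: set against B3LYP-D3(BJ)/def2-SVP, ωB97M-V/def2-TZVP//B3LYP-D3(BJ)/def2-SVP raises the barrier, counted from the reactant at its lowest located minimum, by 6.6 kcal/mol, both in electronic energy in the gas phase. For the two remaining levels, set against B3LYP-D3(BJ)/def2-SVP, ωB97X-D/def2-SVP//B3LYP-D3(BJ)/def2-SVP raises the barrier, counted from the reactant at its lowest located minimum, by 7.5 kcal/mol, both in electronic energy in the gas phase. And lastly, set against B3LYP-D3(BJ)/def2-SVP, ωB97X-D/def2-TZVP//B3LYP-D3(BJ)/def2-SVP raises the barrier, counted from the reactant at its lowest located minimum, by 6.1 kcal/mol, both in electronic energy in the gas phase.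

What are the barriers themselves? The calculation gives them in one line: with the saddle point and the minima on both sides kept as optimised at B3LYP-D3(BJ)/def2-SVP, the barrier in electronic energy above the reactant at its lowest located minimum in the gas phase comes to 29.1 kcal/mol at B3LYP-D3(BJ)/def2-SVP, 37.3 kcal/mol at M06-2X/def2-TZVP, 31.1 kcal/mol at PBE0-D3(BJ)/def2-TZVP, 35.8 kcal/mol at ωB97M-V/def2-TZVP, 36.7 kcal/mol at ωB97X-D/def2-SVP and 35.3 kcal/mol at ωB97X-D/def2-TZVP.

And what does the step give back once the aldehyde is made? At the geometry's own level the calculation gives a reaction energy in electronic energy between the separate, relaxed molecules of the two sides at B3LYP-D3(BJ)/def2-SVP in the gas phase that comes to -17.6 kcal/mol. Going through the others, you find a reaction energy in electronic energy between the separate, relaxed molecules of the two sides at M06-2X/def2-TZVP//B3LYP-D3(BJ)/def2-SVP in the gas phase that comes to -15.0 kcal/mol. Then comes a reaction energy in electronic energy between the separate, relaxed molecules of the two sides at PBE0-D3(BJ)/def2-TZVP//B3LYP-D3(BJ)/def2-SVP in the gas phase that comes to -18.7 kcal/mol. After that the calculation gives a reaction energy in electronic energy between the separate, relaxed molecules of the two sides at ωB97M-V/def2-TZVP//B3LYP-D3(BJ)/def2-SVP in the gas phase that comes to -17.2 kcal/mol. You then meet a reaction energy in electronic energy between the separate, relaxed molecules of the two sides at ωB97X-D/def2-SVP//B3LYP-D3(BJ)/def2-SVP in the gas phase that comes to -19.2 kcal/mol. The list closes with a reaction energy in electronic energy between the separate, relaxed molecules of the two sides at ωB97X-D/def2-TZVP//B3LYP-D3(BJ)/def2-SVP in the gas phase that comes to -18.7 kcal/mol.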